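The bonds at issue in `N#Cc1ccc([C:7]([O:4][CH2:1][C:3]#[CH:5])=[CH2:8])cc1>>N#Cc1ccc([C:7](=[O:4])[CH2:8][CH:5]=[C:3]=[CH2:1])cc1` are C8-C5, which has to be made, and O4-C1, which has to be broken. The step drawn here, read from left to right, is a propargyl Claisen-type [3,3]-sigmatropic rearrangement to an allene. The reactant is a propargyl enol ether: O4 links the methylene carbon C1 of the propargyl group to C7, and C7 carries a double bond to the terminal methylene carbon C8. C1 is joined to C3, and C3 is triply bonded to C5, a terminal alkyne carbon with one hydrogen. C7 also bears a benzene ring, whose cyano group stands para to C7. The product is an aryl ketone with an allene at the end of its chain. In it, O4 is the carbonyl oxygen on C7, and C8 is a methylene carbon between C7 and C5. C5, with its one hydrogen, opens the allene C5, C3, C1, and C1 is its terminal methylene carbon. C7-O4 rises to a double bond, C8-C7 drops to a single bond, C1-C3 rises to a double bond, and C3-C5 drops from a triple to a double bond. At the transition state the reacting atoms form a ring of six atoms: C8, C7, O4, C1, C3 and C5. The two levels differ in how the energy is computed, not in the structures: the geometries are those of B3LYP-D3(BJ)/def2-SVP; reaction energies are differences between the reactant and the product, each at its lowest located minimum; all energies are electronic energies in the gas phase. This step's reaction energy reads -21.8 kcal/mol at M06-2X/def2-TZVP and -24.7 kcal/mol at ωB97M-V/def2-TZVP, a shift of -2.9 kcal/mol. Among the 197 steps counted for this class, the shift has its median at -3.1 kcal/mol; -3.8 kcal/mol to -2.7 kcal/mol holds eight of ten; this step, one of those counted, lies inside that span. For a further step of this class, the reaction energy at ωB97M-V/def2-TZVP is estimated as the one at M06-2X/def2-TZVP less 3.1 kcal/mol, with a margin of 0.7 kcal/mol, that span's farthest reach from its median; the margin tells how well the one level can stand in for the other in this class, not how accurate either is. Applied to this step, the rule turns -21.8 kcal/mol into -24.9 kcal/mol (less 3.1 kcal/mol); the calculation at ωB97M-V/def2-TZVP has -24.7 kcal/mol, 0.2 kcal/mol away, inside the margin.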